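`CC(C)(C)/[C:7](=[CH:8]/[CH-:10][N+:2](C)=[CH2:4])[CH3:5]`

C7 carries a tert-butyl group and the methyl carbon C5, and H5 is one of the hydrogens on C5. C7 is double-bonded to C8, C8 is bonded to C10, and C10, drawn with a formal negative charge, is bonded to N2. N2 has a formal positive charge, a methyl group of its own, and a double bond to the methylene end C4.

The step as drawn: `CC(C)(C)/[C:7](=[CH:8]/[CH-:10][N+:2](C)=[CH2:4])[CH3:5]>>CC(C)(C)[C:7](/[CH:8]=[CH:10]\[N:2](C)[CH3:4])=[CH2:5]`.

The step drawn here, read from left to right, is a [1,6] shift of hydrogen from a methyl group, cis to the dipole on the far carbon of the vinyl group, to the methylene end of a vinyl azomethine ylide, giving an N-methyl-1-aminodiene.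

Reading the two sides: H5-C4 forms and H5-C5 breaks. C5-C7 rises to a double bond, C8-C10 rises to a double bond, C7-C8 drops to a single bond and N2-C4 drops to a single bond.

How high is the saddle point of this shift? And does "the barrier" stay one number once the kind of energy or the method changes?

Here the level is ωB97M-V/def2-TZVP//B3LYP-D3(BJ)/def2-SVP in the gas phase, energies are told in electronic energy and a barrier is measured from the reactant at its lowest located minimum, save where something else is named. On that footing the calculation finds a 6.8 kcal/mol barrier above the reactant at its lowest located minimum, in electronic energy at ωB97M-V/def2-TZVP//B3LYP-D3(BJ)/def2-SVP in the gas phase.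

What happens once vibrations enter? The next entry is a 5.1 kcal/mol barrier above the reactant at its lowest located minimum, in electronic energy with zero-point energy at ωB97M-V/def2-TZVP//B3LYP-D3(BJ)/def2-SVP in the gas phase. Going from electronic energy to electronic energy with zero-point energy at B3LYP-D3(BJ)/def2-SVP in the gas phase lowers the barrier, counted from the reactant at its lowest located minimum, by 1.7 kcal/mol.

The enthalpy of activation is the enthalpy of the saddle point minus that of the reactant.

For this shift the enthalpy entry is a 4.1 kcal/mol barrier above the reactant at its lowest located minimum, in enthalpy at ωB97M-V/def2-TZVP//B3LYP-D3(BJ)/def2-SVP in the gas phase. Going from electronic energy to enthalpy at B3LYP-D3(BJ)/def2-SVP in the gas phase lowers the barrier, counted from the reactant at its lowest located minimum, by 2.7 kcal/mol.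

Free energy comes next, and the harmonic treatment yields a 6.6 kcal/mol barrier above the reactant at its lowest located minimum, in free energy (harmonic, 1 atm) at ωB97M-V/def2-TZVP//B3LYP-D3(BJ)/def2-SVP in the gas phase. Going from electronic energy to free energy (harmonic, 1 atm) at B3LYP-D3(BJ)/def2-SVP in the gas phase moves the barrier, counted from the reactant at its lowest located minimum, by 0.2 kcal/mol: the two values count as about the same.

What about the treatment of the low modes? This variant gives a 6.2 kcal/mol barrier above the reactant at its lowest located minimum, in free energy (low modes after Grimme, 1 atm) at ωB97M-V/def2-TZVP//B3LYP-D3(BJ)/def2-SVP in the gas phase. Going from electronic energy to free energy (low modes after Grimme, 1 atm) at B3LYP-D3(BJ)/def2-SVP in the gas phase moves the barrier, counted from the reactant at its lowest located minimum, by 0.6 kcal/mol: the two values count as about the same.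

Then the standard state. The harmonic treatment now gives a 6.6 kcal/mol barrier above the reactant at its lowest located minimum, in free energy (harmonic, 1 M) at ωB97M-V/def2-TZVP//B3LYP-D3(BJ)/def2-SVP in the gas phase, and the low-mode treatment gives a 6.2 kcal/mol barrier above the reactant at its lowest located minimum, in free energy (low modes after Grimme, 1 M) at ωB97M-V/def2-TZVP//B3LYP-D3(BJ)/def2-SVP in the gas phase. Going from electronic energy to free energy (harmonic, 1 M) at B3LYP-D3(BJ)/def2-SVP in the gas phase moves the barrier, counted from the reactant at its lowest located minimum, by 0.2 kcal/mol: the two values count as about the same. Going from electronic energy to free energy (low modes after Grimme, 1 M) at B3LYP-D3(BJ)/def2-SVP in the gas phase moves the barrier, counted from the reactant at its lowest located minimum, by 0.6 kcal/mol: the two values count as about the same.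

Same geometries, other levels. The barrier in electronic energy above the reactant at its lowest located minimum in the gas phase, always with the saddle point and the minima on both sides as optimised at B3LYP-D3(BJ)/def2-SVP, comes to 5.6 kcal/mol at B3LYP-D3(BJ)/def2-SVP, 7.0 kcal/mol at M06-2X/6-311+G(d,p), 5.5 kcal/mol at ωB97X-D/6-311+G(d,p), 4.2 kcal/mol at ωB97X-D/def2-SVP and 6.8 kcal/mol at ωB97M-V/def2-TZVP.

Each of these can be set against the level of the geometry, one at a time. From B3LYP-D3(BJ)/def2-SVP to M06-2X/6-311+G(d,p)//B3LYP-D3(BJ)/def2-SVP the barrier, counted from the reactant at its lowest located minimum, rises by 1.4 kcal/mol; both barriers are in electronic energy in the gas phase. From B3LYP-D3(BJ)/def2-SVP to ωB97X-D/6-311+G(d,p)//B3LYP-D3(BJ)/def2-SVP the barrier, counted from the reactant at its lowest located minimum, moves by 0.1 kcal/mol: the two values count as about the same; both barriers are in electronic energy in the gas phase. From B3LYP-D3(BJ)/def2-SVP to ωB97X-D/def2-SVP//B3LYP-D3(BJ)/def2-SVP the barrier, counted from the reactant at its lowest located minimum, falls by 1.4 kcal/mol; both barriers are in electronic energy in the gas phase.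

Last question: where does the step lead?

The step has a -26.2 kcal/mol reaction energy between the minima at the two ends of the path, in electronic energy at ωB97M-V/def2-TZVP//B3LYP-D3(BJ)/def2-SVP in the gas phase.

It also has a -22.5 kcal/mol reaction energy between the minima at the two ends of the path, in electronic energy at B3LYP-D3(BJ)/def2-SVP in the gas phase.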